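What can be read off the drawings before any number is asked for? The amino member starts as `C=[C:8]=[N:1][C:6](N)=[C:3](C)C` and the methyl member as `C=[C:8]=[N:1][C:6](C)=[C:3](C)C`. In each, C8 is the middle carbon of a cumulated chain that ends at N1, N1 is bonded to C6, and C6 is doubly bonded to C3, which bears two methyl groups. C3-C8 forms, and a ring of C8, N1, C6 and C3 closes, as in `C=[C:8]=[N:1][C:6](N)=[C:3](C)C>>C=[C:8]1[N:1]=[C:6](N)[C:3]1(C)C`. The group that varies stands on C6. C6 itself takes no part in the new bond; it is the neighbour of C3 and of N1.

What would one make of that position without a calculation? The forecaster pictured C3 as the nucleophilic end and C8 as the electrophilic end of the closure. It reasoned that an amino lone pair on C6 would push electron density onto C3, on top of what N1 would already give. The methyl group was thought to offer only weak donation. The forecaster also reasoned that the amino group would end on a well-stabilised carbon of the product. It therefore expected the amino member to have the lower barrier, by a clear margin.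

A convention for the energies has to be fixed at this point: what follows is electronic energy at ωB97M-V/def2-TZVP on geometries from B3LYP-D3(BJ)/def2-SVP in the gas phase wherever nothing else is named, with each barrier counted from the minimum at the reactant end of the path. On which member lies where, the blind forecast that the amino member would have the lower barrier holds: the barrier in electronic energy above the minimum at the reactant end of the path at ωB97M-V/def2-TZVP//B3LYP-D3(BJ)/def2-SVP in the gas phase for the methyl member, 36.4 kcal/mol, is higher than that for the amino member, 28.8 kcal/mol. As for the size of the difference, the blind forecast of 4.0 kcal/mol for the gap by which the amino member would lie below the other, both barriers taken in electronic energy above the minimum at the reactant end of the path at ωB97M-V/def2-TZVP//B3LYP-D3(BJ)/def2-SVP in the gas phase, came out 3.6 kcal/mol too small. Stated directly, the barrier in electronic energy above the minimum at the reactant end of the path at ωB97M-V/def2-TZVP//B3LYP-D3(BJ)/def2-SVP in the gas phase of the amino member lies 7.6 kcal/mol below that of the methyl member.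

Does that difference hang on the level of the energy? On the geometry's own level the amino member has a barrier of 29.7 kcal/mol in electronic energy above the minimum at the reactant end of the path at B3LYP-D3(BJ)/def2-SVP in the gas phase for the amino member. The methyl member comes to a barrier of 38.0 kcal/mol in electronic energy above the minimum at the reactant end of the path at B3LYP-D3(BJ)/def2-SVP in the gas phase for the methyl member.

Where does each closure end? In the calculation, the reaction energy in electronic energy between the minima at the two ends of the path at ωB97M-V/def2-TZVP//B3LYP-D3(BJ)/def2-SVP in the gas phase for the amino member, -15.4 kcal/mol, is lower than that for the methyl member, -7.2 kcal/mol.

Where along its path does each saddle point sit? The meaning of one term comes beforehand: by bond order is meant the Wiberg bond order in the IAO basis, at B3LYP-D3(BJ)/def2-SVP. For one member, the transition state of the amino member is early. For its partner, the transition state of the methyl member is central.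

The bond to ask about next is the one being made, C3-C8. How long is it at each saddle point? The optimised structures say that C3-C8 at the transition state of the methyl member, 2.11 Å, is shorter than that bond at the transition state of the amino member, 2.18 Å.

Does that distance go along with the barrier in this pair? In this pair the lower barrier in electronic energy above the minimum at the reactant end of the path at ωB97M-V/def2-TZVP//B3LYP-D3(BJ)/def2-SVP in the gas phase goes with the longer C3-C8 distance at the transition state.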